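`C[CH2:1][OH:7].C/[N:4]=[CH:3]/CC1CCC1`

Study notes, one step. C1 carries a methyl group and O7, and O7 carries H7. In the other partner, C3 carries a methylene group that leads to a cyclobutane ring. C3 is doubly bonded to N4, and N4 carries a methyl group. As drawn: `C[CH2:1][OH:7].C/[N:4]=[CH:3]/CC1CCC1>>C[CH:1]=[O:7].C[NH:4][CH2:3]CC1CCC1`. As drawn, from left to right, this step is an uncatalysed transfer of two hydrogens from an alcohol to an imine. H1 moves from C1 to C3, and H7 moves from O7 to N4. H1-C1 and O7-H7 break; H1-C3 and H7-N4 form. C1-O7 rises to a double bond and C3-N4 drops to a single bond, all in the same step.

From the structures, the forecaster expected O7-H7 to change before H1-C1, since a polar bond should pass its proton cheaply to the lone pair on N4. The forecaster reasoned that this shift would make C1 a better hydride donor and C3 a better hydride acceptor. The hydride shift should then be the costly part, so the path was expected to run in two stages. The forecaster judged the overall step to be close to thermoneutral, so the transition state should be central. The forecaster guessed a value for the barrier from the picture of a hydride transfer between neutral partners.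

Now the path, from the reactant end. The setting, unless another is named: electronic energy, B3LYP-D3(BJ)/def2-SVP, the gas phase, with a barrier measured from the complex of the two partners. The charges are IAO charges and the bond orders are of Wiberg's kind, in the IAO basis. For H1 and H7, the point at 3% of the stretch of the path in which the bonds change has an electronic energy at B3LYP-D3(BJ)/def2-SVP in the gas phase of 16.8 kcal/mol above the complex of the two partners, with 1.89 Å for H1-C3 (bond order 0.06), 1.60 Å for H7-N4 (0.16), 1.11 Å for H1-C1 (0.88), 0.99 Å for O7-H7 (0.72).

Where does the transition state lie? The transition state comes at 44% of the stretch of the path in which the bonds change. The blind forecast that the transition state would be central holds: early or late is judged here by the bond orders: on average the four forming and breaking bonds have come 50% of their way at the transition state (early under 40%, late over 60%), which makes it central; the place on the way, in per cent of the stretch, is a second measure.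

How high does the climb go? The climb comes out as a 38.5 kcal/mol barrier at ωB97M-V/def2-TZVP//B3LYP-D3(BJ)/def2-SVP in the gas phase, in electronic energy, above the complex of the two partners. Beside it stands a 33.3 kcal/mol barrier at B3LYP-D3(BJ)/def2-SVP in the gas phase, in electronic energy, above the complex of the two partners. The blind forecast of 40.0 kcal/mol for the barrier in electronic energy above the complex of the two partners at B3LYP-D3(BJ)/def2-SVP in the gas phase lies 6.7 kcal/mol over the calculated value.

Do the four bonds change together or one after the other? The blind forecast that the path would run in two stages does not hold: along the path the bonds change in one stage. Take the forming bonds H7-N4 and H1-C3 one at a time. H7-N4 reaches half of its change at 38% of the stretch of the path in which the bonds change, and H1-C3 reaches half of its change at 51% of that stretch. The breaking bonds O7-H7 and H1-C1 get the same check. O7-H7 reaches half of its change at 37% of that stretch, and H1-C1 reaches half of its change at 50% of that stretch. The blind forecast that O7-H7 would change before H1-C1 along the path has the numbers leaning for it: they put O7-H7 ahead, though not by enough on every measure for a firm call.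

Back to H1 and H7: the point at 76% of the stretch of the path in which the bonds change has an electronic energy at B3LYP-D3(BJ)/def2-SVP in the gas phase of 17.9 kcal/mol above the complex of the two partners, with 1.14 Å for H1-C3 (bond order 0.80), 1.02 Å for H7-N4 (0.81), 1.72 Å for H1-C1 (0.13), 1.65 Å for O7-H7 (0.09). At 76% of that stretch the path is not yet at its end: the energy there lies 15.3 kcal/mol above the minimum at the product end of the path. The calculation gives a reaction energy of 2.6 kcal/mol at B3LYP-D3(BJ)/def2-SVP in the gas phase, in electronic energy, between the minima at the two ends of the path.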